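In `CCC[C:5]#[N+:6][S-:3].C[C:9](C)=[N:7]C(F)(F)F>>CCC[C:5]1=[N:6][S:3][C:9](C)(C)[N:7]1C(F)(F)F` the bonds to make are C5-N7 and S3-C9. No bond is drawn as breaking outright: C5-N6 is drawn triple on the left and double on the right, and N7-C9 is drawn double on the left and single on the right. The molecule `CCC[C:5]#[N+:6][S-:3]` offers C5 and S3, the two ends of its C5-N6-S3 unit. The molecule `C[C:9](C)=[N:7]C(F)(F)F` offers N7 and C9, with a trifluoromethyl group on N7 and two methyl groups on C9. The product, `CCCC1=NSC(C)(C)N1C(F)(F)F`, carries a five-membered ring.

Now change one thing. Swap the propyl group on C5 for a 1,3-dioxolan-2-yl group, giving `[S-:3][N+:6]#[C:5]C1OCCO1`, with the rest of the reaction untouched. The new group sits directly on C5, an atom that takes on a new bond, and its attached carbon bears two oxygens. What does that swap do to the barrier? Does it touch both new bonds at the transition state, or one of them? What happens to the charges on the reacting atoms?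

Unless the sentence names something else, read every energy as electronic energy at ωB97M-V/def2-TZVP on geometries from B3LYP-D3(BJ)/def2-SVP in the gas phase and every barrier as measured from the separated molecules. In the calculation, going from the propyl member to the 1,3-dioxolan-2-yl member lowers the barrier in electronic energy above the separated molecules at ωB97M-V/def2-TZVP//B3LYP-D3(BJ)/def2-SVP in the gas phase by 1.9 kcal/mol, from 5.2 kcal/mol to 3.3 kcal/mol. The geometry calculation carries its own barrier for each member, and the barrier in electronic energy above the separated molecules at B3LYP-D3(BJ)/def2-SVP in the gas phase for the propyl member, -0.8 kcal/mol, is higher than that for the 1,3-dioxolan-2-yl member, -2.8 kcal/mol.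

Now the transition states. By bond order is meant the Wiberg bond order in the IAO basis, by charge the IAO charge, at B3LYP-D3(BJ)/def2-SVP. On the computed paths, the transition state is early in both members.

The new group stands on C5. The next bond to ask about is C5-N7, the one that ends on that very carbon. How long is it in each member? C5-N7 at the transition state of the propyl member, 2.10 Å, is longer than that bond at the transition state of the 1,3-dioxolan-2-yl member, 2.03 Å. S3 is reached from C5 through N6, and S3-C9 is the new bond on the other side of the ring. What length does the optimised structure give there? S3-C9 at the transition state of the 1,3-dioxolan-2-yl member, 2.79 Å, is longer than that bond at the transition state of the propyl member, 2.55 Å.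

The charges come next, atom by atom. C5 carries the changed group, and in the calculation the charge on C5 at the transition state of the 1,3-dioxolan-2-yl member, 0.12 e, is more negative than that at the transition state of the propyl member, 0.19 e. At the sulfur end, the charge on S3 at the transition state of the propyl member, -0.02 e, is more positive than that at the transition state of the 1,3-dioxolan-2-yl member, -0.08 e. At N7, the nitrogen that meets C5, the charge on N7 at the transition state of the 1,3-dioxolan-2-yl member, -0.32 e, is more positive than that at the transition state of the propyl member, -0.36 e.

Where does each reaction end? The second product is `CC1(C)SN=C(C2OCCO2)N1C(F)(F)F`, with the 1,3-dioxolan-2-yl group in place of propyl on the ring. As computed, the reaction energy in electronic energy between the separate, relaxed molecules of the two sides at ωB97M-V/def2-TZVP//B3LYP-D3(BJ)/def2-SVP in the gas phase for the 1,3-dioxolan-2-yl member, -44.0 kcal/mol, is lower than that for the propyl member, -41.5 kcal/mol.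

Back to the barrier and one bond length: does the S3-C9 distance at the transition state go along with the barrier here?

In this pair the lower barrier in electronic energy above the separated molecules at ωB97M-V/def2-TZVP//B3LYP-D3(BJ)/def2-SVP in the gas phase goes with the longer S3-C9 distance at the transition state.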